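`C=[N:4][CH:6]=C.C[C:7](C)=[CH:2]N`

Which bonds have to be made and broken between C7, C2, C6 and N4 in `C=[N:4][CH:6]=C.C[C:7](C)=[CH:2]N>>C=[N:4][CH:2](N)[C:7](C)(C)[CH:6]=C`?

In this step a carbon-carbon bond forms, a carbon-nitrogen bond forms, a carbon-nitrogen bond breaks and a carbon-carbon double bond becomes a single bond; the steps of its class, steps that start from two molecules, taken from a public data set and computed anew, all share this pattern of bonds between the same elements. Membership goes by the changing bonds and by which of them share an atom, not by what else the molecules bear; the largest member has 10 non-hydrogen atoms.

Which bond is which? The carbon-carbon bond that forms is C7-C6, and the carbon-nitrogen bond that forms is C2-N4. C6-N4 is the carbon-nitrogen bond that breaks, and C7-C2 drops to a single bond.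

What do the two molecules bring to these atoms? One molecule, `C=[N:4][CH:6]=C`, is an open chain: a methylene end is doubly bonded to N4, N4 is singly bonded to C6, and C6 carries one hydrogen and a double bond to a second methylene end. The other, `C[C:7](C)=[CH:2]N`, is an enamine: C7 carries two methyl groups and a double bond to C2, and C2 carries one hydrogen and an amino group.

How are the reacting atoms linked at the saddle point? C7, C6, N4 and C2 form a ring of four atoms there.

What is new in the product, `C=[CH:6][C:7](C)(C)[CH:2](N)[N:4]=C`? C7 now has four carbon neighbours: its two methyl groups, C2 and C6. C2 bears its hydrogen, the amino group, C7 and N4. N4 bears C2 in place of C6, and C6 bears C7 in place of N4.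

Barriers from the separated molecules, in electronic energy, in the gas phase, on geometries optimised at B3LYP-D3(BJ)/def2-SVP.

52.2 kcal/mol at B3LYP/def2-SVP, 43.6 kcal/mol at B3LYP-D3(BJ)/def2-SVP: this step's barrier moves by -8.6 kcal/mol between the two.

The 217 steps of its class computed alike show -7.1 kcal/mol in the median for that change, eight of ten between -9.3 kcal/mol and -5.9 kcal/mol: this step lies inside that span.

What to allow for on a next step of this class computed alike: 2.2 kcal/mol around the barrier at B3LYP/def2-SVP with the class's median added, as in eight of ten or more of these steps.

If nothing is added, this step's barrier at B3LYP/def2-SVP is 8.6 kcal/mol off the one at B3LYP-D3(BJ)/def2-SVP; once the median is added the distance is 1.5 kcal/mol (the sum: 45.1 kcal/mol): within the allowance.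

This step belongs to the 217 steps counted.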